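`c1ccc(O[C:2](=[CH2:8])[N-:7][N+:9]#[C:5]c2ccccc2)cc1>>c1ccc(O[C:2]2=[N:7][N:9]=[C:5](c3ccccc3)[CH2:8]2)cc1`

`FC(F)[C:2](=[CH2:8])[N-:7][N+:9]#[C:5]c1ccccc1>>FC(F)[C:2]1=[N:7][N:9]=[C:5](c2ccccc2)[CH2:8]1`

Taken from left to right as drawn, the one reaction is a 1,5-electrocyclisation of an N-vinyl nitrile imine and so is the other.

Same chain in both reactions, and each label means the same atom in both: a methylene end C8 double-bonded to C2, C2 bonded to N7, N7 bonded to N9, N9 triple-bonded to C5, and a phenyl ring on C5. Formal charges on the left-hand side: minus on N7, plus on N9. So each left-hand side is an open chain carrying both charges.

Each right-hand side is a five-membered ring with no formal charges. The new bond is C5-C8, joining the two ends of the chain, and it closes that ring. No bond breaks in either reaction; no pair of bonded atoms on the left comes apart. Three bonds change as drawn. N7-C2 rises to a double bond. C2-C8 drops to a single bond. C5-N9 is drawn triple on the left and double on the right.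

The one group that changes is the substituent on C2. The phenoxy member has a phenoxy group there, attached through its oxygen. The difluoromethyl member has a difluoromethyl group there, attached through its carbon. On both sides of each reaction the group sits directly on C2, an atom whose bonds change. That puts it next to C8, one end of the new bond, and next to N7. On the right-hand side, C2 is a ring atom and the group hangs off the ring there.

One definition serves both members: right-hand side less left-hand side, taken between the reactant and the product, each at its lowest located minimum; a difference of 1.0 kcal/mol or less is too close to call; above that, the lower reaction energy is the more negative or less positive one; structures are not part of the comparison: reactants and products are those optimised at B3LYP-D3(BJ)/def2-SVP for both levels; gas phase and electronic energy are common to the four reaction energies.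

The phenoxy member has a reaction energy of -42.2 kcal/mol at B3LYP/def2-SVP, the difluoromethyl member one of -37.3 kcal/mol: the phenoxy member is lower in reaction energy by 4.9 kcal/mol.

The reaction energies at B3LYP-D3(BJ)/def2-SVP are -39.6 kcal/mol (the phenoxy member) and -38.7 kcal/mol (the difluoromethyl member); with a difference of 0.9 kcal/mol no lower member is named.

Run the difluoromethyl member's reaction forwards and the phenoxy member's backwards, on paper: the energy of that exchange is the difluoromethyl member's reaction energy less the phenoxy member's.

The step from B3LYP/def2-SVP to B3LYP-D3(BJ)/def2-SVP changes the reaction energy of the phenoxy member by +2.6 kcal/mol and that of the difluoromethyl member by -1.4 kcal/mol; the difference reads +4.9 kcal/mol at B3LYP/def2-SVP and +0.9 kcal/mol at B3LYP-D3(BJ)/def2-SVP and so changes by 4.0 kcal/mol.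

From 59 reactions of this class 86 pairs were formed and counted: 0.4 kcal/mol is the median size of a difference's change, 1.9 kcal/mol that of a reaction energy's shift; in eight pairs out of ten the change is 0.6 kcal/mol or less; a lower member is named at B3LYP/def2-SVP in 49 pairs; at B3LYP-D3(BJ)/def2-SVP that member stays lower in 44, gives way in 1, and the call is too close in 4; that count includes this pair.

For one more pair from the class, estimate the difference at B3LYP-D3(BJ)/def2-SVP by the one at B3LYP/def2-SVP; eight times out of ten the two lie within 0.6 kcal/mol; the ranking is kept in 44 of 49 ranked pairs; the 0.4 kcal/mol of a difference compares with 1.9 kcal/mol for a reaction energy on its own: at least double; whether either level is right in itself, these counts do not say.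

The rule, applied to this pair, misses by 4.0 kcal/mol, outside the 0.6 kcal/mol allowed; the phenoxy member lies lower at B3LYP/def2-SVP, while at B3LYP-D3(BJ)/def2-SVP no lower member can be named.

How often such an estimate holds was counted on some computed cases of the class; for further cases it may hold less often.

On the same geometries the more reliable ωB97M-V/def2-TZVP gives reaction energies of -49.5 kcal/mol for the phenoxy member and -50.5 kcal/mol for the difluoromethyl member.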